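How high is the barrier of the step `CCC/[C:7](C)=[S+:2]/[O-:8].CC(C)[C:3]#[CH:6]>>CCC[C@@:7]1(C)[S:2][O:8][CH:6]=[C:3]1C(C)C` at each of several levels of theory, and how far do those levels differ from one another?

Two bonds have to be made, C7-C3 and O8-C6, and no bond is broken outright. C7-S2 drops to a single bond. C3-C6, the triple bond of the alkyne, is a double bond in the product. S2-O8 is drawn as a single bond on both sides, and the formal charges on S2 and O8 are gone in the product. C7 carries a methyl and a propyl group on both sides, C3 carries the isopropyl group, and C6 carries the hydrogen of the alkyne end. As drawn, from left to right, this step is a 1,3-dipolar cycloaddition of a sulfine (a thiocarbonyl oxide) to an alkyne. At the saddle point the reacting atoms form a ring of five atoms. That saddle point and the minima on both sides were optimised at B3LYP-D3(BJ)/def2-SVP in the gas phase, and every other level here is a single point on those geometries. Two questions stand open. What barrier does each level give? And how far does each one stand from the barrier at the geometry's own level?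

Energies are given in electronic energy at B3LYP-D3(BJ)/def2-SVP in the gas phase, unless something else is named, and a barrier is counted from the separated molecules. The calculation on this saddle point arrives at a barrier in electronic energy above the separated molecules at B3LYP-D3(BJ)/def2-SVP in the gas phase that comes to 15.9 kcal/mol. Now the single points, one level after another. The opening single point, on the same basis set, returns a barrier in electronic energy above the separated molecules at B3LYP/def2-SVP//B3LYP-D3(BJ)/def2-SVP in the gas phase that comes to 26.1 kcal/mol. The next, again on that basis set, delivers a barrier in electronic energy above the separated molecules at PBE0-D3(BJ)/def2-SVP//B3LYP-D3(BJ)/def2-SVP in the gas phase that comes to 15.6 kcal/mol. Two single points with other basis sets remain. One of them yields a barrier in electronic energy above the separated molecules at ωB97X-D/6-311+G(d,p)//B3LYP-D3(BJ)/def2-SVP in the gas phase that comes to 23.5 kcal/mol. The other yields a barrier in electronic energy above the separated molecules at ωB97X-D/def2-TZVP//B3LYP-D3(BJ)/def2-SVP in the gas phase that comes to 28.9 kcal/mol.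

Now the reaction energies, in the same order of levels. The step from the reactants to the product carries a reaction energy in electronic energy between the separate, relaxed molecules of the two sides at B3LYP-D3(BJ)/def2-SVP in the gas phase that comes to -56.7 kcal/mol. The opening single point returns a reaction energy in electronic energy between the separate, relaxed molecules of the two sides at B3LYP/def2-SVP//B3LYP-D3(BJ)/def2-SVP in the gas phase that comes to -46.9 kcal/mol. Next stands a reaction energy in electronic energy between the separate, relaxed molecules of the two sides at PBE0-D3(BJ)/def2-SVP//B3LYP-D3(BJ)/def2-SVP in the gas phase that comes to -63.6 kcal/mol. The third single point yields a reaction energy in electronic energy between the separate, relaxed molecules of the two sides at ωB97X-D/6-311+G(d,p)//B3LYP-D3(BJ)/def2-SVP in the gas phase that comes to -52.9 kcal/mol. The fourth yields a reaction energy in electronic energy between the separate, relaxed molecules of the two sides at ωB97X-D/def2-TZVP//B3LYP-D3(BJ)/def2-SVP in the gas phase that comes to -43.4 kcal/mol.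

That leaves the second question, the distance of each barrier from the one at the geometry's own level. Taking the levels in the order used above, set against B3LYP-D3(BJ)/def2-SVP, B3LYP/def2-SVP//B3LYP-D3(BJ)/def2-SVP raises the barrier, counted from the separated molecules, by 10.2 kcal/mol, both in electronic energy in the gas phase. Next, set against B3LYP-D3(BJ)/def2-SVP, PBE0-D3(BJ)/def2-SVP//B3LYP-D3(BJ)/def2-SVP moves the barrier, counted from the separated molecules, by 0.3 kcal/mol, which counts as about the same, both in electronic energy in the gas phase. For the third single point, set against B3LYP-D3(BJ)/def2-SVP, ωB97X-D/6-311+G(d,p)//B3LYP-D3(BJ)/def2-SVP raises the barrier, counted from the separated molecules, by 7.6 kcal/mol, both in electronic energy in the gas phase. And for the fourth, set against B3LYP-D3(BJ)/def2-SVP, ωB97X-D/def2-TZVP//B3LYP-D3(BJ)/def2-SVP raises the barrier, counted from the separated molecules, by 13.1 kcal/mol, both in electronic energy in the gas phase.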